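What has to change in `[BH3-:9][NH3+:4].C/[N:3]=[CH:8]/c1cccc(C#N)c1>>[BH2:9][NH2:4].C[NH:3][CH2:8]c1cccc(C#N)c1`, and what should I carry away about its barrier?

Two bonds have to form, H4-N3 and H9-C8, and two have to break, H4-N4 and B9-H9. As drawn, from left to right, this step is a transfer of two hydrogens from an amine borane to an imine. On the left, the amine borane joins B9 to N4: boron carries three hydrogens and a formal negative charge, nitrogen three hydrogens and a formal positive charge. H9 is one of the hydrogens on B9, and H4 is one of those on N4. The imine has a double bond between C8 and N3. N3 bears a methyl group; C8 bears one hydrogen and a six-membered benzene ring, with a cyano group in the meta position relative to C8. H4 passes from N4 to N3, and H9 passes from B9 to C8, where it joins the hydrogen already there. C8-N3 drops to a single bond. On the right, B9 and N4 each hold two hydrogens and no formal charge. The other product is a secondary amine: N3 holds the methyl group, the former H4 and C8, and C8 is now a methylene carbon between N3 and the ring.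

The zero of every barrier is the separated molecules; every structure stays as optimised in the gas phase; a solvent model changes the energy alone; the level is B3LYP-D3(BJ)/def2-SVP throughout, and the kind of energy is electronic. For this step a barrier of 6.6 kcal/mol in the gas phase stands beside one of 16.3 kcal/mol in a conductor-like polarizable continuum model of acetonitrile, a shift of +9.7 kcal/mol with the change of medium. With 117 steps of this class counted, the median shift of the barrier is +9.4 kcal/mol; eight of ten lie between +6.9 kcal/mol and +11.1 kcal/mol; this step belongs to those counted and lies within that span. With a further step of the class in view, the class's rule gives that step's barrier in the conductor-like model of acetonitrile as the one in the gas phase plus 9.4 kcal/mol, the margin being 2.5 kcal/mol (so far does the span reach from its median); that margin is on the change of medium alone. Worked through for this step, 6.6 kcal/mol plus 9.4 kcal/mol equals 16.0 kcal/mol, beside 16.3 kcal/mol computed in the conductor-like model of acetonitrile, a distance of 0.3 kcal/mol, inside the margin; with nothing added the gap would be 9.7 kcal/mol. This step's gas-phase barrier is better taken from ωB97M-V/def2-TZVP, which on the same geometries gives 13.7 kcal/mol.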